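`C[C:6](=[CH2:1])[N-:7][N+:2]#[C:3]c1ccccn1`

A pyridyl group sits on C3 and a methyl group on C6 in the step as drawn: `C[C:6](=[CH2:1])[N-:7][N+:2]#[C:3]c1ccccn1>>C[C:6]1=[N:7][N:2]=[C:3](c2ccccn2)[CH2:1]1`. The step drawn here, read from left to right, is a 1,5-electrocyclisation of an N-vinyl nitrile imine.

What is the molecule on the left? `[CH2:1]=[C:6](C)[N-:7][N+:2]#[C:3]c1ccccn1` is an open chain attached to a pyridine ring, and its chain runs C1, C6, N7, N2, C3. N7 bears a formal negative charge and N2 a formal positive charge, and the two charges cancel. C3 is triply bonded to N2, and C1, a methylene end with two hydrogens, is doubly bonded to C6.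

What is the molecule on the right? `CC1=NN=C(c2ccccn2)C1` carries no formal charges and holds a five-membered ring attached to the pyridine ring.

Which bonds are new, and which are gone? One bond is new: C3-C1 forms, joining the two ends of the chain. No bond is drawn as broken. C6-C1 drops to a single bond and N7-C6 rises to a double bond. C3-N2 is drawn triple on the left and double on the right.

What sits at the reacting atoms? In the product, C1 is a ring methylene between C3 and C6. The pyridine nitrogen stands next to the ring carbon attached to C3.

By reaction energy is meant the difference between the reactant and the product, each at its lowest located minimum; only the level of the energy changes: the geometries are those of B3LYP-D3(BJ)/def2-SVP; all energies are electronic energies in the gas phase. This step's reaction energy reads -41.7 kcal/mol at B3LYP/def2-SVP and -43.5 kcal/mol at B3LYP-D3(BJ)/def2-SVP: the reaction energy shifts by -1.8 kcal/mol. Within the class, over 133 counted steps, shifts run from -2.1 kcal/mol to -0.7 kcal/mol in eight cases of ten, with a median of -1.5 kcal/mol; this step, one of those counted, lies inside that span. Given a further step of the class, the reaction energy at B3LYP-D3(BJ)/def2-SVP is estimated as the one at B3LYP/def2-SVP less 1.5 kcal/mol, usually to within 0.8 kcal/mol, as far as that span reaches from the median; that margin is on the change of level alone. On this step: -41.7 kcal/mol less 1.5 kcal/mol gives -43.2 kcal/mol; the calculation at B3LYP-D3(BJ)/def2-SVP has -43.5 kcal/mol, 0.3 kcal/mol away, inside the margin.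

How often such an estimate holds was counted on some computed cases of the class; for further cases it may hold less often.

B3LYP-D3(BJ)/def2-SVP puts this step's reaction energy too high: on the same geometries ωB97M-V/def2-TZVP gives -55.0 kcal/mol.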